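How far apart are the barriers of this step at two kinds of calculation, and what do I allow for on a next step of its class?

Let us read the groups on the reacting atoms off the drawing first: `C=[CH:4][N:7](N)[CH2:3][O:6]C>>N[N:7]=[CH2:3].C=[CH:4][O:6]C`. The left side holds one molecule, `C=[CH:4][N:7](N)[CH2:3][O:6]C`, and its centre is the nitrogen N7, which has three single bonds. One of them goes to an amino group, whose nitrogen bears two hydrogens. Another goes to C4, the inner carbon of a vinyl group; C4 bears one hydrogen and a double bond to a methylene end. The third goes to C3, a methylene carbon with two hydrogens. C3 also bears O6, the oxygen of a methoxy group, and O6 has a methyl group as its other neighbour. The chain of reacting atoms therefore runs from C4 through N7 and C3 to O6. No atom carries a formal charge as drawn.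

A class means here the same pattern of bonds that form, break or change their order, between the same elements; its members are steps of two public data sets, computed anew.

Now for the step itself. Two bonds break: N7-C4 takes the vinyl group off the nitrogen, and C3-O6 takes the methoxy oxygen off the methylene carbon. One bond forms: C4-O6 joins the vinyl carbon to that oxygen. C3-N7 rises to a double bond. At the saddle point C3, N7, C4 and O6 form a ring of four atoms. The right side holds two molecules: `[CH2:3]=[N:7]N`, in which N7 bears the amino group and the new double bond to C3, and `C=[CH:4][O:6]C`, in which O6 bears its methyl group and the vinyl group.

Geometries from B3LYP-D3(BJ)/def2-SVP; on them electronic energies in the gas phase, barriers from the minimum at the reactant end of the path.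

90.0 kcal/mol at M06-2X/def2-TZVP, 87.5 kcal/mol at ωB97M-V/def2-TZVP: this step's barrier moves by -2.5 kcal/mol between the two.

Its class, 143 steps computed alike, has a median of -3.2 kcal/mol for that change, with eight of ten from -3.8 kcal/mol to -2.0 kcal/mol: this step lies inside that span.

In eight of ten or more of these steps the class's median, added to the barrier at M06-2X/def2-TZVP, gave the barrier at ωB97M-V/def2-TZVP to within 1.2 kcal/mol: on a next step of the class computed alike allow for that much.

For this step the sum is 86.8 kcal/mol and the barrier at ωB97M-V/def2-TZVP 87.5 kcal/mol: 0.7 kcal/mol apart, within the allowance; with nothing added the two barriers lie 2.5 kcal/mol apart; this step is one of the 143 steps counted.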